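In `COB(OC)[C@H:1]1[O:9][O:3][O:5][CH2:6]1>>[O:5]=[CH2:6].COB(OC)/[CH:1]=[O+:9]\[O-:3]` the bonds that have to be broken are C1-C6 and O3-O5, both of them bonds of the ring on the left. The step drawn here, read from left to right, is a cycloreversion of a primary ozonide to a carbonyl oxide and a carbonyl compound. The reactant, `COB(OC)[C@@H:1]1[CH2:6][O:5][O:3][O:9]1`, is a saturated five-membered ring of two carbon atoms and three oxygen atoms. Its three oxygens stand in an unbroken chain, O9, O3 and O5, with O3 in the middle. O9 is attached to C1, O5 is attached to C6, and the two carbons are bonded directly to each other. C1 carries one hydrogen and a dimethoxyboryl group: a boron atom joined directly to the ring carbon and bearing two methoxy groups. C1 thus has four different neighbours and is a stereocentre as drawn. C6 is a methylene end with two hydrogens and no other substituent, and the three oxygens bear nothing beyond their ring neighbours. Cutting C1-C6 and O3-O5 divides the ring into a two-atom fragment and a three-atom fragment. The two-atom fragment, C6 with O5, is formaldehyde, `[CH2:6]=[O:5]`. In it O5-C6 rises to a double bond, and the two hydrogens stay on C6. The three-atom fragment, C1 with O9 and O3, is the carbonyl oxide `COB(/[CH:1]=[O+:9]\[O-:3])OC`. In it C1-O9 rises to a double bond, O9 carries a formal positive charge and O3 a formal negative charge, while the reactant has no formal charges. O3, the middle of the chain in the reactant, is the terminal atom of the carbonyl oxide. The boron atom with its two methoxy groups stays on C1, beside the hydrogen, and so it stands on the carbon of the carbonyl oxide; formaldehyde carries hydrogens alone. No bond forms between atoms that were unconnected in the reactant: the two double bonds of the products, C1-O9 and O5-C6, stand on atom pairs that are already joined by single bonds in the ring. Each ring carbon passes from four neighbours to three, and one molecule gives two. How far a bond has come means the share that it has made of its change in Wiberg bond order between the path's two ends; energies are electronic, at B3LYP-D3(BJ)/def2-SVP, in the gas phase, counted from the minimum at the reactant end of the path. 15.2 kcal/mol is the barrier, -6.2 kcal/mol the reaction energy. The saddle point in numbers: C1-C6 1.87 Å (bond order 0.55) and O3-O5 2.06 Å (bond order 0.36). At the saddle point the two breaking bonds have come 53% of their way on the mean; its class, 32 steps computed alike, has a median of 54%, with eight of ten from 53% to 58%: this step lies at the lower edge of that span. Cut in two at their median reaction energy, -10.1 kcal/mol, these steps part so: the more downhill half has its saddle points at a median of 54%, the other half at 56%: in this class the bonds have come less far at the saddle points of the more downhill steps; this step is of the less downhill half. Its class beside two others computed alike, in the order of their median reaction energies; each gives that median and the median of how far the bonds have come at the saddle points: a 1,3-dipolar cycloaddition of an azomethine imine to an alkene, 120 steps: -37.5 kcal/mol, 31%; this step's class, 32 steps: -10.1 kcal/mol, 54%; a loss of dihydrogen from a five-membered ring (a 1,4-elimination across the ring), 128 steps: +10.1 kcal/mol, 47%. In 0 of every 100 steps of this step's class the bond that stands in C1-C6's place is further along at the saddle point than the one in O3-O5's, in 91 the other way round; in 9 the two are level or no call can be made; in this step O3-O5 is the further along.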